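`CC/[CH:2]=[N+:9](/C)[O-:1].C[CH:5]=[CH2:8]>>CC[C@@H:2]1[N:9](C)[O:1][CH2:8][C@@H:5]1C`

`CC/[CH:2]=[N+:9](/C)[O-:1].O=[N+]([O-])[CH:5]=[CH2:8]>>CC[C@H:2]1[N:9](C)[O:1][CH2:8][C@H:5]1[N+](=O)[O-]`

One class holds both reactions shown: taken from left to right as drawn, either one is a 1,3-dipolar cycloaddition of a nitrone to an alkene.

The single change between the two reactions is the group on C5: a methyl group in the methyl member, a nitro group in the nitro member. On the left-hand side of both members stands one nitrone, with an ethyl group on C2, a methyl group on N9, a double bond C2-N9, and O1 bonded to N9; N9 bears a formal positive charge and O1 a formal negative one. Beside it stands an alkene with the double bond C5-C8, in which C8 is a methylene end and C5 bears the varied group. On the right-hand side of each member stands one molecule with a saturated ring of five atoms, running O1, N9, C2, C5, C8. Two bonds form, C2-C5 and O1-C8, and they close this ring. C2-N9 drops to a single bond, C5-C8 drops to a single bond, and the formal charges on N9 and O1 are gone. The changed group sits directly on an atom whose bonds change: on the left-hand side C5 is a carbon of the double bond, on the right-hand side a ring carbon bonded to C2 and C8.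

Lower means more negative or less positive, and a lower member is named only where the two differ by more than 1.0 kcal/mol; the structures of reactants and products were optimised once, at B3LYP-D3(BJ)/def2-SVP, and both levels use them; one definition serves both members: right-hand side less left-hand side, taken between the separate, relaxed molecules of the two sides; the reaction energies compared are electronic ones, for the gas phase. For the reaction energy at M06-2X/def2-TZVP the calculation returns -28.7 kcal/mol for the methyl member and -31.1 kcal/mol for the nitro member; the difference comes to 2.4 kcal/mol, and the lower value belongs to the nitro member. At ωB97M-V/def2-TZVP, -29.8 kcal/mol is computed as the reaction energy of the methyl member, -31.8 kcal/mol as that of the nitro member: the nitro member is lower in reaction energy by 2.0 kcal/mol. The difference, the nitro member's reaction energy less the methyl member's, is what a formal exchange would cost or give: the nitro member's reaction forwards together with the methyl member's backwards. As the level changes, the methyl member's reaction energy shifts by -1.1 kcal/mol, the nitro member's by -0.7 kcal/mol; the difference reads -2.4 kcal/mol at M06-2X/def2-TZVP and -2.0 kcal/mol at ωB97M-V/def2-TZVP and so changes by 0.4 kcal/mol. Within the class (534 counted pairs from 643 reactions), the median sizes are 1.7 kcal/mol for the shift of a reaction energy and 0.3 kcal/mol for the change of a difference; in eight pairs out of ten the change stays at 0.6 kcal/mol or less; ranking is possible at M06-2X/def2-TZVP for 381 pairs: at ωB97M-V/def2-TZVP the ranking comes out the same in 357, opposite in none, too close to call in 24; this pair is one of the pairs counted for the class. In the case of one more pair from this class, carry the difference at M06-2X/def2-TZVP over unchanged; eight times out of ten the difference at ωB97M-V/def2-TZVP lies within 0.6 kcal/mol of that; the lower member stays the lower in 357 of 381 pairs that can be ranked; for a single reaction energy the median shift is 1.7 kcal/mol: at least twice a difference's 0.3 kcal/mol; what is measured is the change of level, not the error of either level. The rule, applied to this pair, misses by 0.4 kcal/mol, within the 0.6 kcal/mol allowed; at M06-2X/def2-TZVP as at ωB97M-V/def2-TZVP, the lower reaction energy belongs to the nitro member.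

How often such an estimate holds was counted on some computed cases of the class; for further cases it may hold less often.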